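What can be read off the drawing before any number is asked for? Partner A is `C=CC[N+:1](=[CH2:2])[O-:9]`, which bears N1, C2 and O9, and partner B is `[CH2:4]=[CH:7]C=O`, which bears C4 and C7. In partner A the nitrogen N1 carries an allyl group, a formal positive charge and a double bond to the unsubstituted methylene C2, while O9 carries the formal negative charge. In partner B the formyl group sits on C7, and C4 is a terminal methylene. The whole change is `C=CC[N+:1](=[CH2:2])[O-:9].O=C[CH:7]=[CH2:4]>>C=CC[N:1]1[CH2:2][C@@H:7](C=O)[CH2:4][O:9]1`. C2-C7 forms and O9-C4 forms, so a ring of five atoms closes, with the formyl group on the ring carbon next to C2. C2-N1 drops to a single bond, and C7-C4 drops to a single bond.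

How would someone judge this step from the structures alone? The forecaster reasoned that partner A acts as the nucleophile and partner B as the acceptor. It reasoned that the largest coefficients lie on O9 and on C4, so the bond between these two should be the more advanced one at the transition state. The forecaster expected the carbon-carbon contact to be the longer of the two, because it thought that such bonds form at longer distances and that C7 is the more substituted centre. The barrier was expected to be moderate for an enal, and the forecaster thought that the exo arrangement, with the formyl group s-trans, would bring no extra stabilisation.

Which partner gives electrons? On the orbital energies, the gap from the HOMO of partner B to the LUMO of partner A at B3LYP-D3(BJ)/def2-SVP, 6.5 eV, is larger than the gap from the HOMO of partner A to the LUMO of partner B at B3LYP-D3(BJ)/def2-SVP, 4.1 eV.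

How long are the two new contacts at the saddle point? The optimised exo structure, with the formyl group s-trans to the reacting C7-C4 double bond, shows C2-C7 at 2.25 Å and O9-C4 at 1.97 Å at the transition state. For the carbon-carbon contact, the forecast of 2.25 Å for C2-C7 is exactly the calculated value and counts as a hit. The forecast of 2.05 Å for O9-C4 is 0.08 Å longer than the calculated value and counts as a hit.

A length says nothing about a bond's progress until a measure is fixed: by bond order is meant the Wiberg bond order in the IAO basis, by charge the IAO charge, at B3LYP-D3(BJ)/def2-SVP. By that measure C2-C7 has covered 35% of the way to its product bond order at the transition state, and O9-C4 has covered 45% of the way to its product bond order. On the question of which bond has come further, the blind forecast that O9-C4 would be further along than C2-C7 at the transition state has the numbers leaning in its favour: they put O9-C4 ahead, though not by enough on every measure for a firm call. Where between the two ends does this structure lie? As the calculation places it, the saddle point is early, and the path has a single stage.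

How high is the climb, and from where is it counted? The convention comes first: unless something else is named, an energy here is an electronic energy at ωB97X-D/def2-TZVP on geometries from B3LYP-D3(BJ)/def2-SVP in the gas phase, and a barrier is counted from the complex of the two partners. The step then has a barrier of 14.6 kcal/mol in electronic energy above the complex of the two partners at ωB97X-D/def2-TZVP//B3LYP-D3(BJ)/def2-SVP in the gas phase. Turning to the height, the blind forecast of 13.0 kcal/mol for the barrier in electronic energy above the complex of the two partners at ωB97X-D/def2-TZVP//B3LYP-D3(BJ)/def2-SVP in the gas phase lies 1.6 kcal/mol under the calculated value and counts as a hit. How much does this number depend on the method? The answer is that with the saddle point and the minima on both sides kept as optimised at B3LYP-D3(BJ)/def2-SVP, the barrier in electronic energy above the complex of the two partners in the gas phase comes to 11.6 kcal/mol at B3LYP-D3(BJ)/def2-SVP, 11.4 kcal/mol at B3LYP/6-31G(d), 10.9 kcal/mol at B3LYP-D3(BJ)/6-31G(d), 13.0 kcal/mol at ωB97M-V/def2-TZVP and 14.6 kcal/mol at ωB97X-D/def2-TZVP. Where does the step end? The isoxazolidine `C=CCN1C[C@@H](C=O)CO1` is reached with a reaction energy of -24.0 kcal/mol in electronic energy between the minima at the two ends of the path at ωB97X-D/def2-TZVP//B3LYP-D3(BJ)/def2-SVP in the gas phase.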